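To get from one side to the other of `C/[CH:7]=[CH:5]/CCC/[CH:6]=[CH:2]/[CH:9]=[CH:3]/Cl>>C[C@@H:7]1[C@H:5]2CCC[C@@H:6]2[CH:2]=[CH:9][C@@H:3]1Cl`, C6-C5 and C3-C7 have to be made. No bond is drawn as breaking. C6-C2, C9-C3 and C5-C7 each drop to a single bond, and C2-C9 rises to a double bond. Chlorine stays on C3 and the methyl group stays on C7. The three-carbon chain that links C5 and C6 ends up in a five-membered ring, fused to a new six-membered ring whose one double bond is C2-C9. The step drawn here, read from left to right, is an intramolecular Diels-Alder reaction.

The saddle point and the minima on both sides were optimised at B3LYP-D3(BJ)/def2-SVP. At that saddle point the two rings meet at C6-C5, and the ring fusion is trans. Those structures stay in place for everything that comes below, and each other level is a single point on them. Anyone planning this ring closure has three plain questions. How high is the barrier? How far down does the product lie? And how much do those two numbers differ from level to level?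

Unless something else is named, barriers are counted from the reactant at its lowest located minimum and given in electronic energy, in the gas phase, at B3LYP-D3(BJ)/def2-SVP. The climb to the saddle point comes out as a 24.3 kcal/mol barrier at B3LYP-D3(BJ)/def2-SVP in the gas phase, in electronic energy, above the reactant at its lowest located minimum. For the whole step, the calculation has a -32.3 kcal/mol reaction energy at B3LYP-D3(BJ)/def2-SVP in the gas phase, in electronic energy, between the reactant and the product, each at its lowest located minimum.

Now the other levels, one basis set after another, starting with B3LYP-D3(BJ)/6-31G(d). Its single point on the saddle point yields a 24.9 kcal/mol barrier at B3LYP-D3(BJ)/6-31G(d)//B3LYP-D3(BJ)/def2-SVP in the gas phase, in electronic energy, above the reactant at its lowest located minimum. The product end of the path comes with a -32.0 kcal/mol reaction energy at B3LYP-D3(BJ)/6-31G(d)//B3LYP-D3(BJ)/def2-SVP in the gas phase, in electronic energy, between the reactant and the product, each at its lowest located minimum. Set beside the starting level, the picture for the climb is this: with B3LYP-D3(BJ)/def2-SVP as the reference, B3LYP-D3(BJ)/6-31G(d)//B3LYP-D3(BJ)/def2-SVP moves the barrier, counted from the reactant at its lowest located minimum, by no more than 0.6 kcal/mol, in electronic energy in the gas phase: the two values count as about the same.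

The basis set stays for the next one, B3LYP/6-31G(d). Here the saddle point stands at a 33.5 kcal/mol barrier at B3LYP/6-31G(d)//B3LYP-D3(BJ)/def2-SVP in the gas phase, in electronic energy, above the reactant at its lowest located minimum. The step as a whole carries a -24.2 kcal/mol reaction energy at B3LYP/6-31G(d)//B3LYP-D3(BJ)/def2-SVP in the gas phase, in electronic energy, between the reactant and the product, each at its lowest located minimum. With B3LYP-D3(BJ)/def2-SVP as the reference, B3LYP/6-31G(d)//B3LYP-D3(BJ)/def2-SVP gives a barrier, counted from the reactant at its lowest located minimum, that is 9.2 kcal/mol higher, in electronic energy in the gas phase.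

What about a triple-zeta basis set? B3LYP-D3(BJ)/def2-TZVP is the level to look at, and it returns a 27.7 kcal/mol barrier at B3LYP-D3(BJ)/def2-TZVP//B3LYP-D3(BJ)/def2-SVP in the gas phase, in electronic energy, above the reactant at its lowest located minimum. From reactant to product, the same single points supply a -25.7 kcal/mol reaction energy at B3LYP-D3(BJ)/def2-TZVP//B3LYP-D3(BJ)/def2-SVP in the gas phase, in electronic energy, between the reactant and the product, each at its lowest located minimum. With B3LYP-D3(BJ)/def2-SVP as the reference, B3LYP-D3(BJ)/def2-TZVP//B3LYP-D3(BJ)/def2-SVP gives a barrier, counted from the reactant at its lowest located minimum, that is 3.4 kcal/mol higher, in electronic energy in the gas phase.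

One more set of single points remains. For the climb, they offer a 31.5 kcal/mol barrier at ωB97X-D/def2-TZVP//B3LYP-D3(BJ)/def2-SVP in the gas phase, in electronic energy, above the reactant at its lowest located minimum. The ring system at the end of the path lies at a -33.6 kcal/mol reaction energy at ωB97X-D/def2-TZVP//B3LYP-D3(BJ)/def2-SVP in the gas phase, in electronic energy, between the reactant and the product, each at its lowest located minimum. With B3LYP-D3(BJ)/def2-SVP as the reference, ωB97X-D/def2-TZVP//B3LYP-D3(BJ)/def2-SVP gives a barrier, counted from the reactant at its lowest located minimum, that is 7.2 kcal/mol higher, in electronic energy in the gas phase.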